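`CC(C)(C)[C:3]1=[C:5](C(F)(F)F)[C:7](=[O:2])[C:1](=[O:9])[O:8]1`

Notes to self, on what "the barrier" means for one saddle point.

The reactant is a five-membered ring. O8 sits between C1 and C3. C3 carries the tert-butyl group, and its neighbour C5 carries the trifluoromethyl group. C7 and C1 stand side by side, each with a carbonyl oxygen: O2 on C7, O9 on C1. The step as drawn is `CC(C)(C)[C:3]1=[C:5](C(F)(F)F)[C:7](=[O:2])[C:1](=[O:9])[O:8]1>>CC(C)(C)[C:3]([C:5](C(F)(F)F)=[C:7]=[O:2])=[O:8].[C-:1]#[O+:9]`.

As drawn, from left to right, this step is a loss of carbon monoxide from a furan-2,3-dione to an alpha-oxoketene.

Reading the drawing bond by bond: O8-C1 breaks and C1-C7 breaks, so the ring opens and C1 goes off with O9 as carbon monoxide. In the open chain, O8-C3 rises to a double bond, C5-C3 drops to a single bond and C7-C5 rises to a double bond; in the carbon monoxide, C1-O9 rises to a triple bond. The chain runs through C3, C5 and C7, with the trifluoromethyl group still on C5.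

So how high is this step? Which number gets to be called the barrier? How far apart do the kinds of energy put one saddle point, and how far apart do the levels?

The convention for these notes: energies are given in electronic energy at ωB97M-V/def2-TZVP//B3LYP-D3(BJ)/def2-SVP in the gas phase, unless something else is named, and a barrier is counted from the reactant at its lowest located minimum. The starting figure for this saddle point is a barrier of 32.3 kcal/mol in electronic energy above the reactant at its lowest located minimum at ωB97M-V/def2-TZVP//B3LYP-D3(BJ)/def2-SVP in the gas phase.

Now walk through the kinds of energy. With zero-point energy included, the saddle point stands at a barrier of 29.5 kcal/mol in electronic energy with zero-point energy above the reactant at its lowest located minimum at ωB97M-V/def2-TZVP//B3LYP-D3(BJ)/def2-SVP in the gas phase. Enthalpy puts it at a barrier of 30.2 kcal/mol in enthalpy above the reactant at its lowest located minimum at ωB97M-V/def2-TZVP//B3LYP-D3(BJ)/def2-SVP in the gas phase.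

The free energy of activation is the difference in Gibbs free energy between the transition state and the reactant it starts from.

The harmonic treatment gives a barrier of 28.4 kcal/mol in free energy (harmonic, 1 atm) above the reactant at its lowest located minimum at ωB97M-V/def2-TZVP//B3LYP-D3(BJ)/def2-SVP in the gas phase. Switching the standard state gives a barrier of 28.4 kcal/mol in free energy (harmonic, 1 M) above the reactant at its lowest located minimum at ωB97M-V/def2-TZVP//B3LYP-D3(BJ)/def2-SVP in the gas phase. The low-mode treatment gives a barrier of 28.7 kcal/mol in free energy (low modes after Grimme, 1 atm) above the reactant at its lowest located minimum at ωB97M-V/def2-TZVP//B3LYP-D3(BJ)/def2-SVP in the gas phase. With the standard state switched there as well, the entry is a barrier of 28.7 kcal/mol in free energy (low modes after Grimme, 1 M) above the reactant at its lowest located minimum at ωB97M-V/def2-TZVP//B3LYP-D3(BJ)/def2-SVP in the gas phase.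

Next, keep the geometries and change the level. The barrier in electronic energy above the reactant at its lowest located minimum in the gas phase, always with the saddle point and the minima on both sides as optimised at B3LYP-D3(BJ)/def2-SVP, comes to 33.4 kcal/mol at B3LYP-D3(BJ)/def2-SVP, 33.1 kcal/mol at M06-2X/def2-TZVP, 38.6 kcal/mol at ωB97X-D/def2-SVP and 32.3 kcal/mol at ωB97M-V/def2-TZVP. Taking the comparisons one at a time, in electronic energy in the gas phase, the change from B3LYP-D3(BJ)/def2-SVP to M06-2X/def2-TZVP//B3LYP-D3(BJ)/def2-SVP moves the barrier, counted from the reactant at its lowest located minimum, by 0.3 kcal/mol, which counts as about the same. Beside that entry goes the other one: in electronic energy in the gas phase, the change from B3LYP-D3(BJ)/def2-SVP to ωB97X-D/def2-SVP//B3LYP-D3(BJ)/def2-SVP raises the barrier, counted from the reactant at its lowest located minimum, by 5.2 kcal/mol.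

Where does the step lead? The path ends with a reaction energy in electronic energy between the minima at the two ends of the path at B3LYP-D3(BJ)/def2-SVP in the gas phase that comes to 19.4 kcal/mol. The calculation also has a reaction energy in electronic energy between the minima at the two ends of the path at ωB97M-V/def2-TZVP//B3LYP-D3(BJ)/def2-SVP in the gas phase that comes to 12.4 kcal/mol.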